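`Br/[CH:3]=[CH:5]/[CH:8]=[CH2:7].N#CCOC(=O)[CH:9]=[CH2:1]`

Six atoms carry every change in this step: C1, C9, C3, C5, C8 and C7, which at the saddle point make up a ring of six reacting atoms. The diene `Br/[CH:3]=[CH:5]/[CH:8]=[CH2:7]` brings C3, C5, C8 and C7, with bromine on C3. The acrylate `N#CCOC(=O)[CH:9]=[CH2:1]` brings C9 and C1, with the ester group on C9. Two bonds form: C7-C1 closes at the unsubstituted ends, and C3-C9 is the new bond joining the carbon that bears bromine to the carbon that bears the ester group. Within the diene, C7-C8 drops to a single bond, C5-C3 drops to a single bond, and C8-C5 rises to a double bond. In the acrylate, C1-C9 drops to a single bond. What results is `N#CCOC(=O)[C@H]1CCC=C[C@@H]1Br`, a cyclohexene with bromine and the ester group on neighbouring ring carbons. The diene reacts s-cis, and the saddle point located is the exo one.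

What has to be fixed before any height is quoted? A convention: barriers are counted from the separated molecules; unless something else is named they are given in electronic energy, in the gas phase, at B3LYP-D3(BJ)/def2-SVP. That level is also the one at which the saddle point and the minima on both sides were optimised; each further level is a single point on those structures.

How high is the saddle point at the geometry's own level? The optimisation yields a 7.8 kcal/mol barrier in electronic energy above the separated molecules at B3LYP-D3(BJ)/def2-SVP in the gas phase. What does the step release there? The products lie at a -48.7 kcal/mol reaction energy in electronic energy between the separate, relaxed molecules of the two sides at B3LYP-D3(BJ)/def2-SVP in the gas phase.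

How does the number stand once the level is exchanged while the basis set is kept? A single point returns a 12.7 kcal/mol barrier in electronic energy above the separated molecules at ωB97X-D/def2-SVP//B3LYP-D3(BJ)/def2-SVP in the gas phase. As for the shift, set against B3LYP-D3(BJ)/def2-SVP, ωB97X-D/def2-SVP//B3LYP-D3(BJ)/def2-SVP raises the barrier, counted from the separated molecules, by 4.9 kcal/mol, both in electronic energy in the gas phase. The same single points put the products at a -55.0 kcal/mol reaction energy in electronic energy between the separate, relaxed molecules of the two sides at ωB97X-D/def2-SVP//B3LYP-D3(BJ)/def2-SVP in the gas phase.

And with the remaining level, which brings its own basis set? Here the calculation finds a 15.6 kcal/mol barrier in electronic energy above the separated molecules at ωB97M-V/def2-TZVP//B3LYP-D3(BJ)/def2-SVP in the gas phase. For the products it has a -48.9 kcal/mol reaction energy in electronic energy between the separate, relaxed molecules of the two sides at ωB97M-V/def2-TZVP//B3LYP-D3(BJ)/def2-SVP in the gas phase. How far is this barrier from the starting value? Set against B3LYP-D3(BJ)/def2-SVP, ωB97M-V/def2-TZVP//B3LYP-D3(BJ)/def2-SVP raises the barrier, counted from the separated molecules, by 7.8 kcal/mol, both in electronic energy in the gas phase.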